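`Cl[C:2]#[N+:1][O-:9].CO[C@H](C)[CH:8]=[O:6]`

C2-O6 and O9-C8 are the two bonds you have to make in `Cl[C:2]#[N+:1][O-:9].CO[C@H](C)[CH:8]=[O:6]>>CO[C@H](C)[C@H:8]1[O:9][N:1]=[C:2](Cl)[O:6]1`. The step drawn here, read from left to right, is a 1,3-dipolar cycloaddition of a nitrile oxide to a carbonyl group.

What are you looking at on the left? The nitrile oxide, `Cl[C:2]#[N+:1][O-:9]`, is a chain of four atoms: a chlorine on C2, a triple bond from C2 to N1, and a single bond from N1 to O9. N1 carries a formal plus charge and O9 a formal minus charge. The aldehyde, `CO[C@H](C)[CH:8]=[O:6]`, has its carbonyl group at C8 and O6. Besides the double bond to O6, C8 bears a hydrogen and a carbon. That carbon is a stereocentre, and it bears a methoxy group, a methyl group and a hydrogen of its own.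

Which atom meets which? The carbon of the nitrile oxide, C2, joins the carbonyl oxygen O6, and the oxygen of the nitrile oxide, O9, joins the carbonyl carbon C8. And the bonds already there? O6-C8 drops to a single bond. C2-N1 is drawn as a triple bond on the left and as a double bond on the right. No drawn bond breaks outright, and the chlorine stays on C2.

What is new in `CO[C@H](C)[C@H:8]1[O:9][N:1]=[C:2](Cl)[O:6]1`? It has a ring of five atoms: C8, O9, N1, C2 and O6. C2 now bears the chlorine, O6 and a double bond to N1, and the formal charges are gone. C8 now bears both ring oxygens, and it is a new stereocentre, drawn with one configuration.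

Electronic energies in the gas phase, barriers from the separated molecules; both levels on geometries from B3LYP-D3(BJ)/def2-SVP. 6.1 kcal/mol at B3LYP-D3(BJ)/def2-SVP, 8.2 kcal/mol at B3LYP-D3(BJ)/def2-TZVP: this step's barrier moves by +2.1 kcal/mol between the two. The class's own record, 47 steps computed alike: a median move of +2.7 kcal/mol, eight of ten from +1.5 kcal/mol to +3.6 kcal/mol: this step lies inside that span. Add the class's median to a barrier at B3LYP-D3(BJ)/def2-SVP: in eight of ten or more of these steps the sum lay within 1.2 kcal/mol of the barrier at B3LYP-D3(BJ)/def2-TZVP; on a next step of the class allow for as much. For this step too the sum came within the allowance: 8.8 kcal/mol, 0.6 kcal/mol from its barrier at B3LYP-D3(BJ)/def2-TZVP; with nothing added the two barriers lie 2.1 kcal/mol apart; this step is itself among the 47 steps counted.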